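In `C=C[C:3]#[N+:7][O-:9].CC[C:1]#[C:2]C>>C=C[c:3]1[n:7][o:9][c:1](CC)[c:2]1C`, the bonds to be made are C3-C2 and O9-C1, and the bonds to be undone are the triple bonds C3-N7 and C2-C1. As drawn, from left to right, this step is a 1,3-dipolar cycloaddition of a nitrile oxide to an alkyne. The nitrile oxide on the left is an open chain of three atoms, C3, N7 and O9, with a formal positive charge on N7 and a formal negative charge on O9. Its carbon end, C3, carries a vinyl group. The second molecule on the left is an internal alkyne with different groups at its two ends: C1 bears an ethyl group and C2 bears a methyl group. The new bond C3-C2 joins the vinyl-bearing carbon to the methyl-bearing carbon, and the new bond O9-C1 joins the oxygen to the ethyl-bearing carbon. On the right stands one neutral molecule, an isoxazole, with a five-membered ring made up of C3, N7, O9, C1 and C2. Neither formal charge remains in it. Each of the pairs C3-N7 and C2-C1 is still bonded on the right, as a ring bond, and neither pair has a triple bond any longer. O9, a terminal atom on the left, links N7 to C1 on the right.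

Each reaction energy is the difference between the separate, relaxed molecules of the two sides: what the product side has, less what the reactant side has; in this class two molecules become one; energies, geometries and harmonic frequencies alike come from B3LYP-D3(BJ)/def2-SVP, gas phase. The correction of this step is +4.9 kcal/mol: its reaction energy is -78.9 kcal/mol in electronic energy and -74.0 kcal/mol with zero-point energy. The correction is a change in zero-point energy, the energy that every vibration keeps even at absolute zero: two molecules end as one, so free motion has turned into further vibrations, and the product side holds more zero-point energy. Class aside, over 22,029 computed steps in which two molecules become one, none larger than 28 non-hydrogen atoms, around a median of +4.5 kcal/mol, four in five of the corrections lie from +3.4 kcal/mol to +5.6 kcal/mol; for a step whose class is not counted, that gives: electronic reaction energy plus 4.5 kcal/mol, margin 1.1 kcal/mol. That count is mostly of cycloadditions, though, and a whole class of any kind can lie outside its margin. The 231 steps counted for this class have their median correction at +4.7 kcal/mol, and four in five of the corrections lie between +3.9 kcal/mol and +5.1 kcal/mol; this step lies inside that range. Knowing the class sharpens the estimate: add 4.7 kcal/mol to the electronic reaction energy of a further step to reach the one with zero-point energy, margin 0.8 kcal/mol, as far as that range reaches from the median; the two margins come from how far the corrections scatter; the error of the level itself is in neither. On this step the coarser rule gives -74.4 kcal/mol against -74.0 kcal/mol computed: 0.4 kcal/mol apart, inside the coarser rule's margin of 1.1 kcal/mol. With the class known, -78.9 kcal/mol plus 4.7 kcal/mol comes to -74.2 kcal/mol, which leaves 0.2 kcal/mol to the computed -74.0 kcal/mol, inside the class's margin of 0.8 kcal/mol; the nearer estimate is the class's.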